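Start with what you can read off the drawing, `O=[C:2]=[CH2:5].COC[C:4]#[CH:9]>>COC[C:4]1=[CH:9][C:2](=O)[CH2:5]1`, and with the groups on or next to the reacting atoms. The step drawn here, read from left to right, is a [2+2] cycloaddition of a ketene with an alkyne to a cyclobutenone. On the left you have two molecules. In `[CH2:5]=[C:2]=O`, C2 carries the oxygen as a carbonyl, and C5 is a methylene end with two hydrogens. In `[CH:9]#[C:4]COC`, C4 bears a methoxymethyl group, and C9 is the terminal alkyne carbon with one hydrogen. What stands on the right? There is one molecule, `COC[C:4]1=[CH:9][C:2](=O)[CH2:5]1`, with a four-membered ring of C4, C9, C2 and C5. Which bonds are new? C5-C4 forms and C2-C9 forms. And what is gone? No bond breaks outright: C5-C2, double in the ketene, drops to a single bond, and C9-C4, triple in the alkyne, is a double bond in the ring. Only the level of the energy changes: the geometries are those of B3LYP-D3(BJ)/def2-SVP; by reaction energy is meant the difference between the separate, relaxed molecules of the two sides; the energies are electronic, in the gas phase. This step's reaction energy is -43.4 kcal/mol at B3LYP-D3(BJ)/def2-SVP and -39.9 kcal/mol at ωB97M-V/def2-TZVP, a shift of +3.5 kcal/mol. Within the class, over 76 counted steps, the shift has a median of +2.2 kcal/mol, eight of ten from +0.3 kcal/mol to +3.5 kcal/mol; among those counted, this step lies at the upper end of that span. Given a further step of the class, the estimate of the reaction energy at ωB97M-V/def2-TZVP is the value at B3LYP-D3(BJ)/def2-SVP plus 2.2 kcal/mol, with a margin of 1.9 kcal/mol, as far as that span reaches from the median; such a margin covers the move from one level to the other and says nothing of the error left at the second. For this step the rule yields -43.4 kcal/mol plus 2.2 kcal/mol, that is -41.2 kcal/mol; at ωB97M-V/def2-TZVP the calculation gives -39.9 kcal/mol, 1.3 kcal/mol away, inside the margin.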